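We start with what the forecaster could see: the structures on the board and the bonds that change. No number from the calculation reached it. Here is the step as drawn: `CN(C)C(=O)[C@:6]1([S@@:8](C)=[O:1])CCC[CH2:4]1>>CN(C)C(=O)[C:6]1=[CH:4]CCC1.C[S:8][OH:1]`.

As drawn, from left to right, this step is a sulfoxide syn elimination.

Let us read the drawing together. The reactant is built on a five-membered ring of carbon atoms. On that ring, C6 carries the dimethylamide group and also S8, and S8 carries a methyl group and O1. C4 is the ring neighbour of C6, and H4 is one of the hydrogens on C4. On the right of the arrow, the former H4 sits on O1, and S8 has left the ring with its methyl group and O1. So H4-O1 forms, H4-C4 breaks, C6-S8 breaks, C4-C6 rises to a double bond, and S8-O1 drops to a single bond.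

From the structures one would picture O1 taking H4 from C4 as C6-S8 breaks, with the electrons shifting around the cycle at once. The forecaster thought the bond from the quaternary C6 to S8 would be eager to leave. The forecaster reasoned that the new double bond would be conjugated with the carbonyl and that this should help the transition state. It also expected the ring to hold H4 and S8 close to eclipsed, so the syn arrangement should cost little. The forecaster concluded that these features should lower the barrier, and it guessed a single figure for it. The forecaster thought the amide on C6 would not acidify H4 directly, so the hydrogen transfer should stay the slow part. It expected H4 to be well on its way to O1 at the transition state. It guessed a stretched H4-C4 and a partly made H4-O1, with a figure for each. The forecaster concluded that this balance of partly broken and partly formed bonds would make the transition state central.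

Now we let the calculation speak, and we begin at the saddle point, which carries a single imaginary frequency of 836i cm-1. What moves in that mode? Of the stretching of the three forming and breaking bonds in the imaginary mode, H4-O1 makes up 56%. Beside that, of the stretching of the three forming and breaking bonds in the imaginary mode, H4-C4 makes up 43%. For the third bond, of the stretching of the three forming and breaking bonds in the imaginary mode, C6-S8 makes up 1%. The reacting atoms are arranged with an angle H4-C4-C6-S8 of -2° at the transition state.

Let us follow the hydrogen along the path. We begin with H4-C4 at 1.10 Å at the reactant end of the path and arrive at H4-C4 at 1.29 Å at the transition state. The forecast of 1.40 Å for H4-C4 was 0.11 Å too long. On the oxygen side, the optimised structure has H4-O1 at 1.32 Å. The forecast of 1.26 Å for H4-O1 was 0.06 Å too short, which counts as a hit. The bond to sulfur goes from C6-S8 at 1.90 Å at the reactant end of the path to C6-S8 at 2.56 Å at the transition state.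

Lengths are one measure, and bond orders are another, so we need a word on what we mean by them: the charges are IAO charges and the bond orders are of Wiberg's kind, in the IAO basis, at B3LYP-D3(BJ)/def2-SVP. The transition state shows an H4-O1 bond order of 0.37 at the transition state, an H4-C4 bond order of 0.51 and a C6-S8 bond order of 0.31. The bond order of H4-C4 at the transition state, 0.51, is larger than that of C6-S8, 0.31. The ring bond between the two carbons stands at a C4-C6 bond order of 1.31 at the transition state.

How far has each bond come? H4-O1 has made 48% of its change in bond order, and H4-C4 has made 45% of its change in bond order. H4-O1 and H4-C4 are about equally far along at the transition state. On the sulfur side, C6-S8 has made 61% of its change in bond order at the transition state. The three forming and breaking bonds have made 51% of their change in bond order on average, and the structure has a synchronicity of 0.90 at the transition state. Along the path the bonds change in one stage. The blind forecast that the transition state would be central holds: the saddle point is central.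

Let us look at the charges over the same stretch of path, atom by atom. Sulfur carries 1.02 e on S8 at the reactant end of the path and then 0.60 e on S8 at the transition state. The oxygen carries -0.86 e on O1 at the reactant end of the path and then -0.68 e on O1 at the transition state. The travelling hydrogen has 0.13 e on H4 at the reactant end of the path and then 0.22 e on H4 at the transition state. The ring carbon that held sulfur has -0.14 e on C6 at the reactant end of the path and then -0.01 e on C6 at the transition state.

Now for the energy, and here is our convention: unless something else is named, barriers are counted from the reactant at its lowest located minimum and given in electronic energy, in the gas phase, at B3LYP-D3(BJ)/def2-TZVP//B3LYP-D3(BJ)/def2-SVP. Across the whole step we have a reaction energy that comes to 15.7 kcal/mol between the separate, relaxed molecules of the two sides, in electronic energy at B3LYP-D3(BJ)/def2-TZVP//B3LYP-D3(BJ)/def2-SVP in the gas phase. On the way there, the molecules face a barrier that comes to 26.2 kcal/mol above the reactant at its lowest located minimum, in electronic energy at B3LYP-D3(BJ)/def2-TZVP//B3LYP-D3(BJ)/def2-SVP in the gas phase. The blind forecast of 26.0 kcal/mol for the barrier in electronic energy above the reactant at its lowest located minimum at B3LYP-D3(BJ)/def2-TZVP//B3LYP-D3(BJ)/def2-SVP in the gas phase was 0.2 kcal/mol too low, which counts as a hit. This step's barrier is better taken from ωB97M-V/def2-TZVP, which on the same geometries gives 33.5 kcal/mol.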